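Pair to keep straight. The allyl member: `C=CC[N:5]=[N+:3]=[N-:8].FC[C:4]#[CH:9]>>C=CC[n:5]1[n:3][n:8][c:4](CF)[cH:9]1`. The vinyl member: `C=C[N:5]=[N+:3]=[N-:8].FC[C:4]#[CH:9]>>C=C[n:5]1[n:3][n:8][c:4](CF)[cH:9]1`. Taken from left to right as drawn, the one reaction is a 1,3-dipolar cycloaddition of an azide to an alkyne and so is the other.

Same in both: the left-hand side is two molecules, an organic azide with its chain running N5, N3, N8, and a terminal alkyne with a fluoromethyl group on C4 and a hydrogen on C9. The right-hand side is one molecule. Two bonds form, the same two in both members: N5-C9 and N8-C4. They close a five-membered ring, its atoms in order N5, N3, N8, C4, C9. No bond is gone: each pair of atoms bonded on the left is still bonded on the right. The formal charges of the azide chain, plus on N3 and minus on N8, are absent from the drawn ring.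

The one group that changes is the group on N5, allyl in one member and vinyl in the other. It stands on N5 on both sides, so it sits right on an atom whose bonds change. In the allyl member N5 bears a methylene carbon, and the carbon-carbon double bond of the group starts at the next carbon along. In the vinyl member N5 bears a carbon of that double bond directly.

Both reaction energies are defined alike: the difference between the separate, relaxed molecules of the two sides, with the left-hand side subtracted; the reaction energies compared are electronic ones, from the single level B3LYP-D3(BJ)/def2-SVP; reaction energies are ranked with their signs, the more negative being the lower, and not ranked at 1.0 kcal/mol or less apart; reactants and products keep their gas-phase structures, and the solvent model is applied to these in a single-point calculation. For the reaction energy in the gas phase the calculation returns -77.5 kcal/mol for the allyl member and -74.4 kcal/mol for the vinyl member, so that the allyl member lies 3.1 kcal/mol lower. The allyl member's reaction energy in a conductor-like polarizable continuum model of toluene amounts to -77.8 kcal/mol, the vinyl member's to -74.7 kcal/mol, so that the allyl member lies 3.1 kcal/mol lower. The difference, the vinyl member's reaction energy less the allyl member's, is itself a reaction energy: that of a formal exchange, the vinyl member's reaction run forwards and the allyl member's run backwards. The shifts from the gas phase to the conductor-like model of toluene are -0.3 kcal/mol (the allyl member) and -0.3 kcal/mol (the vinyl member): the difference stays at +3.1 kcal/mol, the same to the tenth. For this class the count runs over 420 pairs, which draw on 327 reactions: this change of medium shifts a reaction energy by 0.6 kcal/mol and the difference within a pair by 0.2 kcal/mol, median sizes; in eight pairs out of ten the difference changes by at most 0.6 kcal/mol; a lower member is named in the gas phase in 264 pairs; in the conductor-like model of toluene that member stays lower in 237, gives way in none, and the call is too close in 27; this pair is part of that count. For a pair of the class that was not counted, no correction is applied: the difference in the gas phase is taken over in the conductor-like model of toluene, and eight times out of ten that misses by 0.6 kcal/mol or less; the lower member stays the lower in 237 of 264 pairs that can be ranked; single reaction energies are shifted at least twice as much, 0.6 kcal/mol against 0.2 kcal/mol in the median; the 0.6 kcal/mol reflects how the differences scatter, not how accurate the continuum model is. The rule holds exactly here: the difference is the same to the tenth at both settings; the allyl member stays the lower member, in the gas phase and in the conductor-like model of toluene.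

How often such an estimate holds was counted on some computed cases of the class; for further cases it may hold less often.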